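Which bonds have to be made and broken to get from one side to the other of `O=c1o[cH:1][cH:5][cH:2][c:4]1Cl.COB(OC)[C:3]#[CH:9]>>COB(OC)[C:3]1=[CH:9][C@@:4]2(Cl)C(=O)O[C@@H:1]1[CH:5]=[CH:2]2`?

As drawn, from left to right, this step is a Diels-Alder reaction of a 2-pyrone with an alkyne.

Two bonds are new on the product side: C4-C9 forms, and C1-C3 forms. As drawn, no atom leaves its partner and no link between two atoms is lost outright; the other changes lie in the multiplicity of bonds that are present on both sides. Write the ring on the left with alternating double bonds, and C5-C1 and C4-C2 are double bonds. Each of these drops to a single bond, and C2-C5 rises to a double bond. The triple bond C9-C3 becomes a double bond.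

Now the molecules. The one on the left is a six-membered ring of five carbons and one oxygen, with a carbonyl group on a carbon beside that ring oxygen, which makes it a lactone. Its partner is an ethyne with a dimethoxyboryl group on one end. At the reacting atoms, C1 carries a hydrogen and is bonded to the ring oxygen, and C4 carries chlorine and is bonded to the carbonyl carbon. C3 carries the boron atom with its two methoxy groups, and C9 carries a hydrogen.

The product is bicyclic. C1 and C4 are its bridgeheads, linked by three bridges of two atoms each: C3 and C9, C5 and C2, and the ring oxygen and the carbonyl carbon.

The geometries come from B3LYP-D3(BJ)/def2-SVP and stay the same at both levels; the energies are electronic, in the gas phase; each reaction energy is taken between the separate, relaxed molecules of the two sides.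

For this step the calculation gives a reaction energy of -23.6 kcal/mol at B3LYP/def2-SVP and of -32.8 kcal/mol at B3LYP-D3(BJ)/def2-SVP; that is a shift of -9.2 kcal/mol.

In this class, with 389 steps counted, the median shift is -9.0 kcal/mol and eight of ten fall between -10.6 kcal/mol and -7.8 kcal/mol; this step is among those counted and lies inside that span.

For a further step in this class, take 9.0 kcal/mol off the value at B3LYP/def2-SVP, and the result estimates its reaction energy at B3LYP-D3(BJ)/def2-SVP; the margin is 1.6 kcal/mol, that span's farthest reach from its median; it is the shift's spread that the margin measures: how near either level comes to the true value is another matter.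

On this step: -23.6 kcal/mol less 9.0 kcal/mol gives -32.6 kcal/mol; at B3LYP-D3(BJ)/def2-SVP the calculation gives -32.8 kcal/mol, a gap of 0.2 kcal/mol, inside the margin.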